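Bonds to make in `Br[C:6]#[N+:7][O-:8].O=C1C=CC(=O)[CH:2]=[C:9]1F>>O=C1C=CC(=O)[C@@H:2]2[C:6](Br)=[N:7][O:8][C@:9]12F`: C6-C2 and O8-C9. Bonds to break outright: none. Everything else is a change of order, so the bookkeeping is short.

Take the nitrile oxide, `[O-:8][N+:7]#[C:6]Br`, as drawn: a chain of C6, N7 and O8, with bromine on C6, a triple bond C6-N7, a formal plus on N7 and a formal minus on O8. The other partner, `O=C1C=CC(=O)[C:9](F)=[CH:2]1`, is the quinone: a six-membered carbon ring with two carbonyl groups and two ring double bonds. One of those double bonds is C2-C9, with hydrogen on C2 and fluorine on C9, and each of these two carbons has a carbonyl carbon as ring neighbour. The other double bond carries hydrogen on both its carbons and stands untouched in the product.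

Now the two ends. C6 bonds to C2, the carbon with the hydrogen, and O8 bonds to C9, the carbon with the fluorine. Reading the product `O=C1C=CC(=O)[C@@:9]2(F)[O:8][N:7]=[C:6](Br)[C@@H:2]12`: C6-N7 drops to a double bond, C2-C9 drops to a single bond, bromine stays on C6 and fluorine stays on C9. O8-N7 is drawn single on both sides. N7 and O8 carry no formal charge in the product, and O8 now bridges N7 and C9. C2 and C9 are both stereocentres as drawn, C2 keeping its hydrogen and C9 holding fluorine, O8, C2 and a carbonyl carbon. The two carbonyl groups stay as they were.

At the saddle point the reacting atoms form a ring of five atoms: C2, C6, N7, O8 and C9. How high is it?

No structure was relaxed in a solvent: each number there rests on single points at the gas-phase geometries and is set against the gas phase; energies are electronic, at B3LYP-D3(BJ)/def2-SVP, the barrier counted from the complex of the two partners; 0.5 kcal/mol or less counts as about the same. The calculation finds a barrier of 11.3 kcal/mol in the gas phase for this step. The conductor-like model raises the barrier by 0.2 kcal/mol in acetonitrile and raises it by 0.1 kcal/mol in toluene: both count as about the same as in the gas phase. SMD lowers the barrier by 0.1 kcal/mol in acetonitrile and raises it by 0.2 kcal/mol in toluene: both count as about the same as in the gas phase. Which of the two continuum models is used, the conductor-like one or SMD, moves the barrier by no more than 0.5 kcal/mol for either solvent. The charges are IAO charges. The labelled atoms are C6, N7 and O8 of the nitrile oxide and C2 and C9 of the quinone ring; at them C6-C2 and O8-C9 form, C6-N7 drops to a double bond and C2-C9 drops to a single bond. At the transition state the labelled atoms bear 0.23 e less charge, signs aside, than at the reactant end of the path. Of every 100 steps computed alike whose labelled atoms bear over 0.10 e less charge, signs aside, at the transition state, acetonitrile in the conductor-like model lowers the barrier in 31, leaves it about the same in 37 and raises it in 32: this step is one of the 37 with about the same barrier; in SMD acetonitrile leaves this step's barrier about the same.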